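`C/[C:3](C1OCCO1)=[S+:7]\[O-:2].FC(F)(F)[CH:8]=[CH2:1]>>C[C@:3]1(C2OCCO2)[S:7][O:2][CH2:1][C@@H:8]1C(F)(F)F`

`C/[C:3](C1OCCO1)=[S+:7]\[O-:2].C[CH:8]=[CH2:1]>>C[C@@:3]1(C2OCCO2)[S:7][O:2][CH2:1][C@H:8]1C`

Read from left to right, both reactions drawn here are of one class: each is a 1,3-dipolar cycloaddition of a sulfine (a thiocarbonyl oxide) to an alkene.

The single change between the two structures is the group on C8 of the alkene: the trifluoromethyl member carries a trifluoromethyl group at that atom, the methyl member a methyl group. Everything else in the two drawings is identical. The sulfine has a sulfur atom, S7, doubly bonded to C3 and singly bonded to O2, with a formal positive charge on S7 and a formal negative charge on O2. C3 bears a methyl group and a saturated five-membered ring with two oxygen atoms, attached through the ring carbon that stands between those oxygens. The alkene has a terminal methylene carbon, C1, doubly bonded to C8, and C8 bears one hydrogen and the varied group. The methyl member's alkene is propene; the trifluoromethyl member's is propene with three fluorine atoms on its methyl carbon. Two bonds form in each reaction: C3-C8 and O2-C1. C3-S7 drops to a single bond, C8-C1 drops to a single bond, and as drawn no bond breaks. The varied group stands directly on C8, an atom that gains a bond. Each product is a neutral, saturated five-membered ring of C3, S7, O2, C1 and C8, with the sulfur and oxygen atoms adjacent. In it C3 keeps its methyl group and its oxygen-bearing ring, C8 keeps the varied group, and C1 is a methylene carbon. C3 and C8 are stereocentres in both products.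

The zero of both barriers is the separated molecules; the geometries come from B3LYP-D3(BJ)/def2-SVP for both levels; two barriers that lie 1.0 kcal/mol or less apart count as too close to call; the barriers are told in electronic energy, in the gas phase. Each member's transition state is the exo one; the endo paths are not compared here.

At B3LYP-D3(BJ)/def2-SVP the calculation gives 12.8 kcal/mol for the trifluoromethyl member and 16.1 kcal/mol for the methyl member; the trifluoromethyl member's is the lower by 3.3 kcal/mol.

At B3LYP-D3(BJ)/def2-TZVP one finds a barrier of 23.7 kcal/mol for the trifluoromethyl member and of 24.8 kcal/mol for the methyl member; the gap is 1.1 kcal/mol, and the lower barrier is the trifluoromethyl member's.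

Set against B3LYP-D3(BJ)/def2-SVP, B3LYP-D3(BJ)/def2-TZVP moves the trifluoromethyl member's barrier by +10.9 kcal/mol and the methyl member's by +8.7 kcal/mol; taken as the methyl member's barrier less the trifluoromethyl member's, the gap is +3.3 kcal/mol at B3LYP-D3(BJ)/def2-SVP and +1.1 kcal/mol at B3LYP-D3(BJ)/def2-TZVP, a move of 2.2 kcal/mol.

Across 436 counted pairs of 356 reactions in this class, the same change of level moves a barrier by 9.1 kcal/mol in the median and a pair's gap by 0.9 kcal/mol, sizes without sign; eight of ten gaps move by 1.5 kcal/mol or less; of the 297 pairs whose gap is called at B3LYP-D3(BJ)/def2-SVP, the order is kept at B3LYP-D3(BJ)/def2-TZVP by 243, turned round by none and too close to call for 54; this pair is among those counted.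

When a further pair of the class is taken up, carry the gap over from B3LYP-D3(BJ)/def2-SVP to B3LYP-D3(BJ)/def2-TZVP unchanged and allow 1.5 kcal/mol, which covers eight cases of ten; against a gap's 0.9 kcal/mol, a barrier's own median move is 9.1 kcal/mol: twice as much or more; what is counted is how the change of level carries through a pair, not the error of either level.

Worked on this pair: a move of 2.2 kcal/mol, beyond the 1.5 kcal/mol that eight of ten keep; the trifluoromethyl member has the lower barrier at B3LYP-D3(BJ)/def2-SVP and at B3LYP-D3(BJ)/def2-TZVP alike: the order holds.

How often such an estimate holds was counted on some computed cases of the class; for further cases it may hold less often.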